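A ring of six reacting atoms stands at the saddle point of the step `CS/[CH:6]=[CH:5]/[C:3](C)=[CH2:1].CC(=O)[C:2]#[CH:7]>>CS[C@@H:6]1[CH:5]=[C:3](C)[CH2:1][CH:7]=[C:2]1C(C)=O`: C1, C3, C5 and C6 come from `[CH2:1]=[C:3](C)/[CH:5]=[CH:6]/SC`, C2 and C7 from `[CH:7]#[C:2]C(C)=O`. The methylthio group stands on C6, a methyl group on C3 and the acetyl group on C2. Read from the drawing, C1-C7 and C6-C2 are the two new bonds. C3-C5 rises to a double bond, while C1-C3 and C5-C6 each drop to a single bond. C7-C2 is a triple bond in `C#CC(C)=O` and a double bond in `CS[C@@H]1C=C(C)CC=C1C(C)=O`.

As drawn, from left to right, this step is a Diels-Alder reaction with an alkyne as the dienophile. Turning an acyl group about its bond to the alkyne carbon can give more than one saddle point, and only one of them is given here, so its barrier is not shown to be the lowest; in a check of twelve reactions of ester and ketone alkynes (b3lyp-d3bj with def2-svp, three starts each, one group turned) two or three were found, the next about as high as the lowest on ten.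

The saddle point and the minima on both sides were optimised at B3LYP-D3(BJ)/def2-SVP, and every other level in this discussion is a single point on those geometries. What does each of those other levels do to the barrier? How high does the barrier stand at each of them? The drawn structures leave both questions open. Energies are given in electronic energy at B3LYP-D3(BJ)/def2-SVP in the gas phase and a barrier is counted from the separated molecules, unless something else is named.

The opening comparison keeps the basis set and takes away the dispersion term. At B3LYP-D3(BJ)/def2-SVP, in electronic energy, the D3(BJ) dispersion term lowers the barrier, counted from the separated molecules, by 10.7 kcal/mol. The next level keeps the dispersion term and exchanges the basis set. In electronic energy in the gas phase, the change from B3LYP-D3(BJ)/def2-SVP to B3LYP-D3(BJ)/6-31G(d)//B3LYP-D3(BJ)/def2-SVP moves the barrier, counted from the separated molecules, by 0.1 kcal/mol: the two values count as about the same. Two levels then bring in another functional, each with a basis set of its own. In electronic energy in the gas phase, the change from B3LYP-D3(BJ)/def2-SVP to M06-2X/6-311+G(d,p)//B3LYP-D3(BJ)/def2-SVP raises the barrier, counted from the separated molecules, by 6.4 kcal/mol. With the second basis set of that pair, in electronic energy in the gas phase, the change from B3LYP-D3(BJ)/def2-SVP to M06-2X/def2-TZVP//B3LYP-D3(BJ)/def2-SVP raises the barrier, counted from the separated molecules, by 8.0 kcal/mol. A further functional comes in on the basis set of the geometry's own level. In electronic energy in the gas phase, the change from B3LYP-D3(BJ)/def2-SVP to ωB97X-D/def2-SVP//B3LYP-D3(BJ)/def2-SVP raises the barrier, counted from the separated molecules, by 5.9 kcal/mol.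

How high, then, is the barrier itself at each of these levels? With the saddle point and the minima on both sides kept as optimised at B3LYP-D3(BJ)/def2-SVP, the barrier in electronic energy above the separated molecules in the gas phase comes to 5.7 kcal/mol at B3LYP-D3(BJ)/def2-SVP, 16.4 kcal/mol at B3LYP/def2-SVP, 5.6 kcal/mol at B3LYP-D3(BJ)/6-31G(d), 12.1 kcal/mol at M06-2X/6-311+G(d,p), 13.7 kcal/mol at M06-2X/def2-TZVP and 11.6 kcal/mol at ωB97X-D/def2-SVP.

What separates the two ends of the step, taking the levels in the same order? The calculation opens with a reaction energy that comes to -72.5 kcal/mol in electronic energy between the separate, relaxed molecules of the two sides at B3LYP-D3(BJ)/def2-SVP in the gas phase, beside a reaction energy that comes to -61.4 kcal/mol in electronic energy between the separate, relaxed molecules of the two sides at B3LYP/def2-SVP//B3LYP-D3(BJ)/def2-SVP in the gas phase. Then come a reaction energy that comes to -72.4 kcal/mol in electronic energy between the separate, relaxed molecules of the two sides at B3LYP-D3(BJ)/6-31G(d)//B3LYP-D3(BJ)/def2-SVP in the gas phase and a reaction energy that comes to -68.5 kcal/mol in electronic energy between the separate, relaxed molecules of the two sides at M06-2X/6-311+G(d,p)//B3LYP-D3(BJ)/def2-SVP in the gas phase. The remaining two entries are a reaction energy that comes to -65.7 kcal/mol in electronic energy between the separate, relaxed molecules of the two sides at M06-2X/def2-TZVP//B3LYP-D3(BJ)/def2-SVP in the gas phase and a reaction energy that comes to -77.8 kcal/mol in electronic energy between the separate, relaxed molecules of the two sides at ωB97X-D/def2-SVP//B3LYP-D3(BJ)/def2-SVP in the gas phase.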